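Which bonds have to be made and broken in `O=[S:2]1(=O)[CH2:8][CH:3]=[CH:6][C@H:9]1Cl>>O=[S:2]=O.Cl/[CH:9]=[CH:6]/[CH:3]=[CH2:8]`?

Two bonds have to break, C8-S2 and C9-S2, and both of them belong to the sulfur atom S2. In the same step C8-C3 rises to a double bond, C6-C9 rises to a double bond, and C3-C6 drops to a single bond. No two atoms that are unbonded in the reactant end up bonded.

The step drawn here, read from left to right, is a cheletropic loss of sulfur dioxide from a 3-sulfolene to a diene.

Take the reactant, `O=[S:2]1(=O)[CH2:8][CH:3]=[CH:6][C@H:9]1Cl`. It is a five-membered ring of S2, C8, C3, C6 and C9. S2 carries two oxygen atoms, each drawn with a double bond, and its two ring bonds run to C8 and C9. C8 is a methylene carbon with two hydrogens. C3 and C6 bear one hydrogen each and share the one carbon-carbon double bond of the ring. C9 bears one hydrogen and the chlorine atom, the sole substituent on the ring. With four different neighbours, C9 is a stereocentre, and it is drawn with one defined configuration. The two carbon atoms bonded to S2 are therefore unlike: C8 carries hydrogens alone, and C9 carries the chlorine.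

One product, `O=[S:2]=O`, is S2 with its two oxygen atoms and no bond to carbon. The other, `[CH2:8]=[CH:3]/[CH:6]=[CH:9]/Cl`, is an open chain with new double bonds at C8-C3 and C6-C9, a methylene end at C8, and the chlorine on the double-bonded C9, drawn trans to C3.

Both barriers are electronic energies in the gas phase, counted from the reactant at its lowest located minimum, on geometries from B3LYP-D3(BJ)/def2-SVP. 16.6 kcal/mol at B3LYP-D3(BJ)/def2-SVP, 21.3 kcal/mol at B3LYP-D3(BJ)/def2-TZVP: this step's barrier moves by +4.7 kcal/mol between the two. Over 477 steps of the class, computed alike, that change has a median of +5.2 kcal/mol; its middle eight tenths run from +3.7 kcal/mol to +6.3 kcal/mol: this step lies inside that span. Add the class's median to a barrier at B3LYP-D3(BJ)/def2-SVP: in eight of ten or more of these steps the sum lay within 1.5 kcal/mol of the barrier at B3LYP-D3(BJ)/def2-TZVP; on a next step of the class allow for as much. This step's own sum, 21.8 kcal/mol, misses its barrier at B3LYP-D3(BJ)/def2-TZVP by 0.5 kcal/mol: within the allowance. This step's barrier is better taken from ωB97M-V/def2-TZVP, which on the same geometries gives 30.3 kcal/mol.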